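Bonds to make and break in `COC(=O)[C:1]1=[C:6](c2cc(F)cc(F)c2)[CH2:4][C:5](=[O:8])[CH2:9]1>>COC(=O)[C:1]([C:6](c1cc(F)cc(F)c1)=[CH2:4])=[CH2:9].[C-:5]#[O+:8]`: C4-C5 and C9-C5 break, and no two atoms that stood apart in the reactant get joined. Note for later, the reactant first. It is a five-membered cyclic ketone with one carbon-carbon double bond in the ring. C5 is the carbonyl carbon, with O8 on it, and its two ring neighbours are the methylene carbons C4 and C9. C4 is bonded to C6, C9 is bonded to C1, and the ring double bond runs between C1 and C6. C1 carries the ester group, a methoxycarbonyl attached through its carbonyl carbon. C6 carries a phenyl ring with a fluorine on each meta position. Neither methylene carbon carries anything besides its two hydrogens. Losing both ring bonds takes C5 out of the ring with O8 still attached: C5-O8 rises to a triple bond, and the pair leaves as carbon monoxide, drawn with a formal negative charge on C5 and a formal positive charge on O8. The rest opens into a chain of four carbons, a diene: C4-C6 rises to a double bond, C1-C9 rises to a double bond, and C6-C1 drops to a single bond, with C4 and C9 now terminal methylene ends.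

A card (a summary in numbers, counted over reactions of one class) of this reaction's class rests on 32 reactions that we have computed ourselves; each is, as drawn, a cheletropic loss of carbon monoxide from a cyclic ketone to a diene; these reactions all start from a 3-cyclopentenone with a chloro, methoxycarbonyl, methyl, phenyl or trifluoromethyl group on one double-bond carbon and an aryl or hetaryl group on the other. From one of the card's reactions to the next the group on the other double-bond carbon changes. Energies are electronic energies at ωB97M-V/def2-TZVP//B3LYP-D3(BJ)/def2-SVP in the gas phase; a barrier counts from the minimum at the reactant end of the path. Eight of ten barriers of the card lie between 55.0 kcal/mol and 58.1 kcal/mol; the median is 57.3 kcal/mol. Estimating each member by the median of all the others gives a mean absolute error of 0.9 kcal/mol, and 81% of the members come out within two kcal/mol. This reaction's own estimate, made without it, is 57.3 kcal/mol. The calculation on this reaction itself puts the barrier at 54.8 kcal/mol. Held against the range that eight in ten of the card's barriers fill, this barrier lies under its lower end. At 2.5 kcal/mol too high, the estimate's miss is larger than the card's mean error of 0.9 kcal/mol. Of the two breaking bonds the card counts, in each reaction, the shorter and the longer; at the saddle point, for the shorter breaking bond (C9-C5 here) eight of ten of the card's reactions have 2.07 Å to 2.12 Å, the card estimates 2.08 Å, and the calculation gives 2.09 Å; for the longer breaking bond (C4-C5 here) eight of ten of the card's reactions have 2.13 Å to 2.19 Å, the card estimates 2.16 Å, and the calculation gives 2.19 Å.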